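Each alkyne carbon in `[CH:6]#[CH:1].c1ccc2c(c1)O[B:2]([Br:9])O2>>c1ccc2c(c1)O[B:2](/[CH:6]=[CH:1]\[Br:9])O2` carries one hydrogen, and the boron carries a bromine and two oxygens. As drawn, from left to right, this step is a haloboration of an alkyne, boron and the halogen adding to one side over four centres. The alkyne is ethyne, with C6 and C1 joined by a triple bond and no substituent beyond those hydrogens. The second molecule holds B2 and Br9. Its two oxygens belong to a five-membered ring made up of the boron, both oxygens and two aromatic carbons, and this ring is fused to a benzene ring. Two bonds form in this step, C6-B2 and C1-Br9, and one breaks, B2-Br9. C6-C1 is drawn as a triple bond on the left of the arrow and as a double bond on the right. What is new in the product is a boron on C6 and a bromine on C1, and these two stand cis across the double bond. On geometries from B3LYP-D3(BJ)/def2-SVP throughout: electronic energies in the gas phase, with barriers from the separated molecules. -5.2 kcal/mol: by so much this step's barrier moves from B3LYP/def2-SVP, 28.6 kcal/mol, to B3LYP-D3(BJ)/def2-SVP, 23.4 kcal/mol. Of its class 53 steps are computed alike: for them that move has a median of -8.0 kcal/mol, and eight of ten lie between -10.4 kcal/mol and -6.1 kcal/mol: this step lies over the upper end of that span. What carries over to a next step computed alike is the barrier at B3LYP/def2-SVP plus the class's median, with an allowance of 2.4 kcal/mol, as an estimate of the barrier at B3LYP-D3(BJ)/def2-SVP: the sum lay that near in eight of ten or more of the steps counted. Two distances for this step: 5.2 kcal/mol between its barriers at B3LYP/def2-SVP and at B3LYP-D3(BJ)/def2-SVP as they stand, 2.8 kcal/mol once the median is added (20.6 kcal/mol): the latter is outside the allowance. This step is itself among the 53 steps counted.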